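The bonds you have to make and break are named by the labels in this reaction: `C[C:4](=O)[NH:8][C:6](NN)=[C:3]=N>>[H]/N=[C:3]([C:4](C)=O)/[C:6](NN)=[N:8]/[H]`. C3-C4 forms and C4-N8 breaks in this step. By its class are meant the steps of two public data sets, computed anew, that share its pattern of bonds formed, broken and changed in order between the same elements.

What are you looking at in the reactant? Start at its acetyl end. A methyl group and a carbonyl oxygen sit on C4, and C4 is bonded to N8, which carries one hydrogen. C4 and N8 form an amide link. N8 is bonded in turn to C6. C6 bears a hydrazinyl group and is joined by a double bond to C3. C3 has a second double bond, to a terminal nitrogen with one hydrogen, and you can read the run of C6, C3 and that nitrogen as a ketenimine unit. C3 carries no hydrogen of its own.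

Now go through the reacting atoms. What happens at C4? Its partner is N8 in the reactant and C3 in the product, and its methyl group and carbonyl oxygen stay on it. What about the other two bonds between these atoms? C6-N8 rises to a double bond. C3-C6 drops to a single bond. No bond of the hydrazinyl group changes, and N8 keeps its hydrogen. And the saddle point? There C3, C4, N8 and C6 form a ring of four atoms.

What is new in the product? C3 now bears the acetyl group. The product holds two imine units joined by C3-C6, one at C3 with the terminal nitrogen and one at C6 with N8.

Gas phase, electronic energies, barriers from the minimum at the reactant end of the path; the geometries come from B3LYP-D3(BJ)/def2-SVP. Between M06-2X/def2-TZVP and ωB97M-V/def2-TZVP this step's barrier moves by -2.1 kcal/mol: from 32.7 kcal/mol to 30.6 kcal/mol. The 196 steps of its class computed alike show -1.6 kcal/mol in the median for that change, eight of ten between -2.2 kcal/mol and 0.0 kcal/mol: this step lies inside that span. Add the class's median to a barrier at M06-2X/def2-TZVP: in eight of ten or more of these steps the sum lay within 1.6 kcal/mol of the barrier at ωB97M-V/def2-TZVP; on a next step of the class allow for as much. On this step itself 32.7 kcal/mol with the median added gives 31.1 kcal/mol, 0.5 kcal/mol from the 30.6 kcal/mol at ωB97M-V/def2-TZVP: within that allowance; without the median added the miss is 2.1 kcal/mol; this step is one of the 196 steps counted.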